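What did the forecaster have? It had the structures, the bonds that change, the level and the medium. It had no number of the calculation.

I start with the step as drawn: `FC(F)[CH2:5][OH:3].C[C:1](C)=[N:8]c1cc(F)cc(F)c1>>FC(F)[CH:5]=[O:3].C[CH:1](C)[NH:8]c1cc(F)cc(F)c1`. As drawn, from left to right, this step is an uncatalysed transfer of two hydrogens from an alcohol to an imine. Partner A is `[OH:3][CH2:5]C(F)F`, which bears O3, C5, H3 and H5, and partner B is `C[C:1](C)=[N:8]c1cc(F)cc(F)c1`, which bears C1 and N8.

I read the structures. C5 carries O3, H5 and the difluoromethyl group. O3 carries H3. C1 carries two methyl groups and is doubly bonded to N8. N8 carries the difluorophenyl ring. Two bonds break and two form. H5-C5 breaks and O3-H3 breaks. H5-C1 forms and H3-N8 forms. C5-O3 rises to a double bond. C1-N8 drops to a single bond.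

Now the forecast. The forecaster reasoned that nothing catalyses this step, so one transition state would have to carry both hydrogen migrations. It expected the difluoromethyl group to make C5 a poor hydride donor, and that should raise the barrier. It expected the difluorophenyl ring to make C1 more electrophilic, and that should ease the arrival of the hydride. The forecaster thought that bringing two molecules together would also cost a large entropy term. It judged the barrier from these opposed pushes.

Then the shape. The forecaster expected the hydride transfer to be roughly midway, with H5-C1 still clearly stretched. It reasoned that the proton transfer would trail the hydride, because the nitrogen would turn strongly basic only once hydride had begun to arrive. O3-H3 should then be stretched but still unbroken. The forecaster expected a central transition state, since the step would be close to thermoneutral.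

I go to the calculation. What follows is free energy (harmonic, 1 M) at ωB97M-V/def2-TZVP on geometries from B3LYP-D3(BJ)/def2-SVP in the gas phase, with each barrier counted from the separated molecules, wherever nothing else is named. I take the balance of the step. The calculation assigns it a 3.3 kcal/mol reaction energy at ωB97M-V/def2-TZVP//B3LYP-D3(BJ)/def2-SVP in the gas phase, in free energy (harmonic, 1 M), between the separate, relaxed molecules of the two sides.

What does reaching the saddle point cost each partner? The 86.3 kcal/mol of electronic energy to distort partner A, the 11.2 kcal/mol of electronic energy to distort partner B and the electronic interaction energy of -80.7 kcal/mol between them add up to the barrier of 16.8 kcal/mol in electronic energy above the separated molecules at B3LYP-D3(BJ)/def2-SVP in the gas phase. How high is the climb in free energy? Level after level on the same structures (the saddle point and the minima on both sides, from B3LYP-D3(BJ)/def2-SVP), the barrier in free energy (harmonic, 1 M) above the separated molecules in the gas phase reads 28.0 kcal/mol at B3LYP-D3(BJ)/def2-SVP, 38.5 kcal/mol at B3LYP/6-31G(d), 30.0 kcal/mol at B3LYP-D3(BJ)/6-31G(d), 36.9 kcal/mol at M06-2X/6-31G(d) and 40.7 kcal/mol at ωB97M-V/def2-TZVP. The blind forecast of 44.0 kcal/mol for the barrier in free energy (harmonic, 1 M) above the separated molecules at ωB97M-V/def2-TZVP//B3LYP-D3(BJ)/def2-SVP in the gas phase lies 3.3 kcal/mol over the calculated value.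

Then the frontier orbitals of the two partners. The gap from the HOMO of partner B to the LUMO of partner A at B3LYP-D3(BJ)/def2-SVP, 7.7 eV, is larger than the gap from the HOMO of partner A to the LUMO of partner B at B3LYP-D3(BJ)/def2-SVP, 7.1 eV.

I turn to the saddle point itself. It has a single imaginary frequency of 628i cm-1. I take the new bond to carbon. The optimised structure has H5-C1 at 1.51 Å at the transition state. The forecast of 1.40 Å for H5-C1 is 0.11 Å shorter than the calculated value.

Now the hydroxyl side. The bond to oxygen runs from O3-H3 at 0.99 Å at the reactant end of the path to O3-H3 at 1.54 Å at the transition state. The forecast of 1.15 Å for O3-H3 is 0.39 Å shorter than the calculated value.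

Two lengths remain. The calculation has H3-N8 at 1.08 Å and H5-C5 at 1.26 Å.

Next I need bond orders. Bond orders are Wiberg bond orders in the IAO basis and charges are IAO charges, at B3LYP-D3(BJ)/def2-SVP. The two bonds between heavy atoms show a C5-O3 bond order of 1.33 at the transition state and a C1-N8 bond order of 1.32.

How far has each hydrogen's bond come? On the carbon side, H5-C1 has covered 34% of the way to its product bond order, and H5-C5 has covered 37% of the way to its product bond order. On the oxygen and nitrogen side, O3-H3 has covered 77% of the way to its product bond order, and H3-N8 has covered 75% of the way to its product bond order. The forecast that the proton transfer would trail the hydride does not hold: the proton is ahead. The four forming and breaking bonds have made 56% of their change in bond order on average. The blind forecast that the transition state would be central holds: the saddle point is central.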